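`CC(=O)N[CH2:1][CH2:5][Se@@:2](C)=[O:9]>>CC(=O)N[CH:1]=[CH2:5].C[Se:2][OH:9]`

`CC(=O)N(C)[CH2:1][CH2:5][Se@@:2](C)=[O:9]>>CC(=O)N(C)[CH:1]=[CH2:5].C[Se:2][OH:9]`

The two reactions shown share their class: either one, taken from left to right as drawn, is a selenoxide syn elimination.

Both reactions start from one molecule and end in two. On the left-hand side of each stands a two-carbon chain, C1 and C5, with a nitrogen group on C1 and, on C5, a selenium atom, Se2, that bears a methyl group and the oxygen O9. C1 also carries the hydrogen H1. The right-hand side of each holds a vinyl group on that same nitrogen and, as a separate small molecule, Se2 with its methyl group and a hydroxyl group made up of O9 and the former H1.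

The new bond on the right is H1-O9. Gone are H1-C1 and C5-Se2. C1-C5 rises to a double bond. The selenium-oxygen bond is drawn double on the left and single on the right.

The one thing that differs is the group on C1: an acetamido group in the acetamido member, an acetyl(methyl)amino group in the acetyl(methyl)amino member. On both sides of both reactions this group is bonded through its nitrogen to C1, an atom whose bonds change. Its nitrogen bears a hydrogen in the acetamido member and a methyl group in the acetyl(methyl)amino member, and that position stands next to C1.

Gas phase and electronic energy are common to the four reaction energies; one definition serves both members: right-hand side less left-hand side, taken between the separate, relaxed molecules of the two sides; structures are not part of the comparison: reactants and products are those optimised at B3LYP-D3(BJ)/def2-SVP for both levels; a difference of 1.0 kcal/mol or less is too close to call; above that, the lower reaction energy is the more negative or less positive one.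

The reaction energies at B3LYP-D3(BJ)/def2-SVP are 0.1 kcal/mol (the acetamido member) and -5.1 kcal/mol (the acetyl(methyl)amino member), so that the acetyl(methyl)amino member lies 5.2 kcal/mol lower.

Taken at ωB97M-V/def2-TZVP, the reaction energy is 0.6 kcal/mol in the acetamido member's case and -4.8 kcal/mol in the acetyl(methyl)amino member's; the difference comes to 5.4 kcal/mol, and the lower value belongs to the acetyl(methyl)amino member.

On paper, the acetyl(methyl)amino member's reaction forwards and the acetamido member's backwards add up to an exchange, whose energy is the acetyl(methyl)amino member's reaction energy less the acetamido member's.

On going from B3LYP-D3(BJ)/def2-SVP to ωB97M-V/def2-TZVP the reaction energy of the acetamido member shifts by +0.5 kcal/mol, the one of the acetyl(methyl)amino member by +0.3 kcal/mol; with its sign, the difference is -5.2 kcal/mol before and -5.4 kcal/mol after the change, 0.2 kcal/mol apart.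

In this class, where 60 pairs of 61 reactions are counted, 0.6 kcal/mol is the median size of a difference's change, 0.5 kcal/mol that of a reaction energy's shift; in eight pairs out of ten the change is 1.5 kcal/mol or less; ranking is possible at B3LYP-D3(BJ)/def2-SVP for 45 pairs: at ωB97M-V/def2-TZVP the ranking comes out the same in 36, opposite in none, too close to call in 9; that count includes this pair.

In the case of one more pair from this class, carry the difference at B3LYP-D3(BJ)/def2-SVP over unchanged; eight times out of ten the difference at ωB97M-V/def2-TZVP lies within 1.5 kcal/mol of that; the ranking is kept in 36 of 45 ranked pairs; in this class one reaction energy alone shifts no more than a difference changes: 0.5 kcal/mol against 0.6 kcal/mol in the median; the counts compare one setting with the other and give no verdict on either level.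

For this pair the rule is off by 0.2 kcal/mol, a miss within the 1.5 kcal/mol that covers eight pairs in ten; and the acetyl(methyl)amino member keeps the lower reaction energy from B3LYP-D3(BJ)/def2-SVP to ωB97M-V/def2-TZVP.

How often such an estimate holds was counted on some computed cases of the class; for further cases it may hold less often.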